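`CC(C)(C)[C:6](=[O:7])[N-:9][N+:2]#[C:5]c1ccc(Br)cc1`

If the group on C5 of this ring closure is exchanged, what actually changes at the transition state? The question needs the structures in view, and here is the 4-bromophenyl member as drawn: `CC(C)(C)[C:6](=[O:7])[N-:9][N+:2]#[C:5]c1ccc(Br)cc1>>CC(C)(C)[c:6]1[o:7][c:5](-c2ccc(Br)cc2)[n:2][n:9]1`. The open chain carries a formal negative charge on N9 and a formal positive charge on N2, and C5 is triply bonded to N2. O7 is doubly bonded to C6. Just one bond is drawn as forming: C5-O7. The rest of the change is a reshuffling of the drawn bonds. C6-O7 drops to a single bond, N9-C6 rises to a double bond, and C5-N2 is drawn triple at the start and double at the end. The product, `CC(C)(C)c1nnc(-c2ccc(Br)cc2)o1`, is a five-membered ring with one oxygen, two nitrogens and two carbons.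

The second member starts from `CC(C)(C)[C:6](=[O:7])[N-:9][N+:2]#[C:5]c1ccco1`. The tert-butyl end is untouched, and the 2-furyl group takes the place of the 4-bromophenyl group. That group is bonded directly to C5, an atom that gains a bond in this step. The exchange therefore sits on a reacting atom and not at some distant position.

Three things have to be known. Does the barrier change at all? Do the reacting atoms look different at the transition state? Does the step end in a different place?

The barrier comes first, and it needs a convention: unless the sentence names something else, read every energy as electronic energy at ωB97M-V/def2-TZVP on geometries from B3LYP-D3(BJ)/def2-SVP in the gas phase and every barrier as measured from the reactant at its lowest located minimum. With that fixed, from the 4-bromophenyl member to the 2-furyl member the barrier in electronic energy above the reactant at its lowest located minimum at ωB97M-V/def2-TZVP//B3LYP-D3(BJ)/def2-SVP in the gas phase goes down by 1.2 kcal/mol, from 4.8 kcal/mol to 3.6 kcal/mol.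

A barrier alone says nothing about the saddle point, so the structures there need a closer look. For what follows, the bond orders are of Wiberg's kind, in the IAO basis and the charges are IAO charges, at B3LYP-D3(BJ)/def2-SVP. How far along the path does each member stand at that point? In the calculation, the transition state is early in both members.

The exchanged group stands on C5. The next thing to ask about is therefore the carbon end of the new bond. At that atom, the charge on C5 at the transition state of the 4-bromophenyl member, 0.18 e, is more positive than that at the transition state of the 2-furyl member, 0.12 e.

The oxygen end of C5-O7 needs the same check, member by member. The calculation has -0.46 e on O7 at the transition state of the 4-bromophenyl member, against -0.44 e on O7 at the transition state of the 2-furyl member.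

Where does the step end? Both chains close to their rings, and the reaction energy in electronic energy between the reactant and the product, each at its lowest located minimum at ωB97M-V/def2-TZVP//B3LYP-D3(BJ)/def2-SVP in the gas phase for the 4-bromophenyl member, -43.0 kcal/mol, and that for the 2-furyl member, -42.3 kcal/mol, are about the same.

One further pair of barriers belongs beside the first, for the reader to judge how far the effect hangs on the level of theory: the barrier in electronic energy above the reactant at its lowest located minimum at B3LYP-D3(BJ)/def2-SVP in the gas phase for the 4-bromophenyl member, 6.2 kcal/mol, and that for the 2-furyl member, 5.9 kcal/mol, are about the same.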